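`C[C:7]1=[CH:6][CH:4]=[CH:1]CC1.C[C:5]#[C:9]C#N>>C[C@:7]12CC[C@H:1]([CH:4]=[CH:6]1)[C:9](C#N)=[C:5]2C`

`Cl[C:7]1=[CH:6][CH:4]=[CH:1]CC1.C[C:5]#[C:9]C#N>>C[C:5]1=[C:9](C#N)[C@H:1]2CC[C@:7]1(Cl)[CH:6]=[CH:4]2`

Read from left to right, both reactions drawn here are of one class: each is a Diels-Alder reaction with an alkyne as the dienophile.

One group separates the two reactions: the methyl member carries a methyl group on C7, and the chloro member carries a chlorine atom on that same carbon. The rest of the two drawings is identical. In each member the diene is a six-membered ring with double bonds at C7-C6 and C4-C1, and two methylene groups complete the ring between C1 and C7. The partner is the same small alkyne in both: C5 and C9 share the triple bond, C5 bears a methyl group, and C9 bears a cyano group. Two bonds form, C7-C5 and C1-C9, and they close a new six-membered ring of C7, C6, C4, C1, C9 and C5. No bond breaks outright. C7-C6 and C4-C1 each drop to a single bond, C6-C4 rises to a double bond, and the triple bond C5-C9 becomes a double bond. The changed group stands directly on C7, a reacting atom at one end of the diene that gains a bond. Each product is a bicyclic diene with C1 and C7 as bridgeheads, joined by three two-carbon bridges: C6-C4, C5-C9 and the two methylene groups.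

The geometries come from the gas phase for both media; no lower barrier is named where the two lie within 1.0 kcal/mol; for either member a barrier is the height above the separated molecules; the kind of energy and the level stay the same throughout: electronic energy, at B3LYP-D3(BJ)/def2-SVP.

In the gas phase, the methyl member has a barrier of 17.7 kcal/mol and the chloro member one of 16.5 kcal/mol; between the two lies a gap of 1.2 kcal/mol, the chloro member being the lower.

The methyl member's barrier stands at 17.4 kcal/mol and the chloro member's at 17.2 kcal/mol in a conductor-like polarizable continuum model of acetonitrile: the two lie 0.2 kcal/mol apart, too close to call.

From the gas phase to the conductor-like model of acetonitrile the methyl member's barrier moves by -0.3 kcal/mol and the chloro member's by +0.7 kcal/mol; taken as the chloro member's barrier less the methyl member's, the gap is -1.2 kcal/mol in the gas phase and -0.2 kcal/mol in the conductor-like model of acetonitrile, a move of 1.0 kcal/mol.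

Taking the counted pairs of the class together, 89 pairs of 121 reactions, the same change of medium moves a barrier by 0.9 kcal/mol in the median and a pair's gap by 0.4 kcal/mol, sizes without sign; eight of ten gaps move by 0.9 kcal/mol or less; where the gap is called in the gas phase, in 55 pairs, the order holds in the conductor-like model of acetonitrile in 51, turns in none and is too close to call in 4; this pair is among those counted.

For a further pair of this class, the gap in the conductor-like model of acetonitrile is usually found within 0.9 kcal/mol of the gap in the gas phase; against a gap's 0.4 kcal/mol, a barrier's own median move is 0.9 kcal/mol: twice as much or more; what is counted is what the change of medium does to a pair's gap, not the error of the continuum model.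

Worked on this pair: a move of 1.0 kcal/mol, beyond the allowance of 0.9 kcal/mol; the pair's order, called in the gas phase, comes too close to call in the conductor-like model of acetonitrile.

How often such an estimate holds was counted on some computed cases of the class; for further cases it may hold less often.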